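How high is the saddle point when one hydrogen crosses this whole molecule?

I write the step down: `C/[C:9](=[CH:7]/[CH-:5][N+:4](C1CC1)=[CH2:3])[CH3:2]>>C[C:9](/[CH:7]=[CH:5]\[N:4](C1CC1)[CH3:3])=[CH2:2]`.

The step drawn here, read from left to right, is a [1,6] shift of hydrogen from a methyl group, cis to the dipole on the far carbon of the vinyl group, to the methylene end of a vinyl azomethine ylide, giving an N-methyl-1-aminodiene.

I start on the left side. N4 carries the formal plus charge and is double-bonded to the methylene carbon C3. N4 also bears a cyclopropyl group. C5 carries the formal minus charge. C5 is joined to C7, and C7 is double-bonded to C9. C9 bears two methyl groups. One of them is C2, and C2 holds H2, the hydrogen that moves.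

Now the right side. One bond forms, H2-C3. One breaks, H2-C2. C2-C9 rises to a double bond. C7-C5 rises to a double bond. C9-C7 drops to a single bond. N4-C3 drops to a single bond. That settles the bookkeeping.

What is open? I need the geometry of the saddle point, so I go there next. The migrating hydrogen starts with H2-C2 measuring 1.12 Å at the reactant end of the path. The saddle point shows H2-C3 at 1.53 Å and H2-C2 at 1.27 Å at the transition state. The new bond ends with H2-C3 measuring 1.10 Å at the product end of the path.

Lengths alone leave me with a question. Which of the two bonds to H2 has come further? I switch to bond orders and charges, and bond orders are Wiberg bond orders in the IAO basis and charges are IAO charges. At the transition state, H2-C2 and H2-C3 are about equally far along. I check this bond by bond: H2-C3 has made 33% of its change in bond order at the transition state, and H2-C2 has made 35% of its change in bond order.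

What about the carbon chain between the two ends? Its central bonds show a C7-C5 bond order of 1.40 and a C9-C7 bond order of 1.45.

Does H2 carry a changing charge across? I compare the two points: the calculation has 0.13 e on H2 at the reactant end of the path and 0.14 e on H2 at the transition state.

Where between reactant and product does the saddle point lie? The saddle point is early. Does the path pause anywhere? Along the path the bonds change in one stage.

Now I can return to my opening question. Unless the sentence names something else, read every energy as electronic energy at B3LYP-D3(BJ)/def2-SVP in the gas phase and every barrier as measured from the reactant at its lowest located minimum. The climb comes out as a barrier of 5.0 kcal/mol at B3LYP-D3(BJ)/def2-SVP in the gas phase, in electronic energy, above the reactant at its lowest located minimum.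

One thing remains: where does the step end? The calculation closes it with a reaction energy of -21.8 kcal/mol at B3LYP-D3(BJ)/def2-SVP in the gas phase, in electronic energy, between the reactant and the product, each at its lowest located minimum.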